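The bonds that have to break in `CCC(=O)[C:2]1=[C:5](Cl)[C:7](=O)[C:1](=[O:4])[N:8]1C>>CCC(=O)/[C:2]([C:5](Cl)=[C:7]=O)=[N:8]\C.[C-:1]#[O+:4]` are N8-C1 and C1-C7. The step drawn here, read from left to right, is a loss of carbon monoxide from a pyrrole-2,3-dione to an imidoylketene. The reactant is a five-membered ring of N8, C2, C5, C7 and C1. N8 carries a methyl group and is joined to both C1 and C2. C2 carries a propanoyl group and is double-bonded to C5, which carries a chlorine atom. C7 and C1 are adjacent carbonyl carbons, and the oxygen on C1 is O4. With N8-C1 and C1-C7 broken, the ring opens and C1 leaves with O4 as a diatomic molecule. C1-O4 is drawn there as a triple bond, with a formal negative charge on C1 and a formal positive charge on O4. In the open-chain product, N8-C2 rises to a double bond, which makes N8 an imine nitrogen. C5-C2 drops to a single bond, and C7-C5 rises to a double bond. C7 is then double-bonded to both C5 and its oxygen, the cumulated unit of the ketene. Each barrier stands above the reactant at its lowest located minimum; nothing was optimised in a solvent model: the gas-phase geometries are kept, and the energy in such a model is computed on them as they are; the barriers told here are electronic energies, all at B3LYP-D3(BJ)/def2-SVP. This step's barrier is 54.7 kcal/mol in a conductor-like polarizable continuum model of acetonitrile and 56.6 kcal/mol in the SMD (solvation model based on density) continuum model of acetonitrile: a change of +1.9 kcal/mol. With 245 steps of this class counted, this change of model moves the barrier by +1.6 kcal/mol in the median; +1.3 kcal/mol to +1.9 kcal/mol covers eight of ten steps; this step is one of the counted; it lies at the upper edge of that span. Should a further step of the class come up, the barrier in the SMD model of acetonitrile is estimated as the one in the conductor-like model of acetonitrile plus 1.6 kcal/mol; that estimate has a margin of 0.3 kcal/mol (so far does the span reach from its median); the margin is on the shift alone, not on how true either model is. Taking this step as the case, 54.7 kcal/mol plus 1.6 kcal/mol is 56.3 kcal/mol; in the SMD model of acetonitrile the calculation finds 56.6 kcal/mol; the two lie 0.3 kcal/mol apart, inside the margin; the barrier in the conductor-like model of acetonitrile, left as it is, lies 1.9 kcal/mol from the value computed in the SMD model of acetonitrile.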